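What does the step `CN(C)C(=O)[C:8]1=[CH:7][CH2:4]C[CH2:3]1>>CN(C)C(=O)[C:8]1=[CH:3]C[CH:4]=[CH:7]1.[H][H]` do to its bonds, what barrier does it carry in two kinds of calculation, and what is to be allowed for on a next step of its class? The bond to be made is H4-H3; the bonds to be broken are H4-C4 and C3-H3. The step drawn here, read from left to right, is a loss of dihydrogen from a five-membered ring (a 1,4-elimination across the ring). The reactant `CN(C)C(=O)[C:8]1=[CH:7][CH2:4]C[CH2:3]1` is a carbocycle of five ring atoms: C8, C7, C4, an unlabelled methylene carbon, and C3, with C8-C3 closing the ring. The double bond of the ring as drawn is C7-C8. C8 carries the dimethylamide group, joined through its carbonyl carbon, and bears no hydrogen. C7 bears one hydrogen and is bonded to C4. C4 and C3 are methylene carbons, each with two hydrogens, one of them named: H4 on C4 and H3 on C3. The unlabelled methylene carbon stands between C3 and C4; as drawn, it keeps its two ring bonds and its two hydrogens, and the dimethylamide group stays unchanged as well. H4 leaves C4 and H3 leaves C3, and the two hydrogens are bonded to each other in `[H][H]`. In the ring product `CN(C)C(=O)[C:8]1=[CH:3]C[CH:4]=[CH:7]1`, C4-C7 rises to a double bond, C8-C3 rises to a double bond and C7-C8 drops to a single bond, and C4 and C3 each now bear one hydrogen. Geometries from B3LYP-D3(BJ)/def2-SVP; on them electronic energies in the gas phase, barriers from the reactant at its lowest located minimum. Between B3LYP-D3(BJ)/def2-SVP and ωB97M-V/def2-TZVP this step's barrier moves by +3.5 kcal/mol: from 60.7 kcal/mol to 64.2 kcal/mol. Over 149 steps of the class, computed alike, that change has a median of +2.8 kcal/mol; its middle eight tenths run from +2.2 kcal/mol to +3.6 kcal/mol: this step lies inside that span. In eight of ten or more of these steps the class's median, added to the barrier at B3LYP-D3(BJ)/def2-SVP, gave the barrier at ωB97M-V/def2-TZVP to within 0.8 kcal/mol: on a next step of the class computed alike allow for that much. This step's own sum, 63.5 kcal/mol, misses its barrier at ωB97M-V/def2-TZVP by 0.7 kcal/mol: within the allowance.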